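The forecaster could see the drawn structures, the list of bonds that change, and the level and medium asked for; it saw no energy, no length and no bond order from the calculation. The reactant `C/[CH:1]=[C:8](O)\[C:4](N)=[CH:9]/N` is an open chain of four reacting carbons, C1, C8, C4 and C9. C1 bears a methyl group, C8 a hydroxy group, C4 an amino group and C9 a second amino group. In the product `C[CH:1]1[C:8](O)=[C:4](N)[CH:9]1N` the two ends of this chain are joined, so a ring of four carbons closes. The new bond C9-C1 forms. C8-C1 drops to a single bond, C8-C4 rises to a double bond, and C4-C9 drops to a single bond.

The forecaster reasoned that the whole cost of the step would lie in bringing the two chain ends together into a small ring while one double bond is given up. It thought that the new single bond would not repay this cost, so that the closure should run uphill in energy. The forecaster held that the groups on the two chain ends would soften the transition state somewhat. It therefore expected a barrier somewhat below that of a chain without these groups, though still a high one. The forecaster argued that an uphill closure should put the transition state toward the ring side of the path. It expected the two ends to stand closer than a nonbonded contact would allow, yet longer than a finished single bond would be.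

The geometry comes next. In the calculation the path has a single stage, and the saddle point has a single imaginary frequency of 499i cm-1. The calculation gives C9-C1 at 2.32 Å at the transition state, and the closed ring has C9-C1 at 1.60 Å at the product end of the path. For the electronic side, bond orders are Wiberg bond orders in the IAO basis and charges are IAO charges, at B3LYP-D3(BJ)/def2-SVP. The four reacting carbons show a C9-C1 bond order of 0.47 at the transition state, a C8-C1 bond order of 1.26 and a C8-C4 bond order of 1.45. The remaining bond of the ring shows a C4-C9 bond order of 1.20. On the new bond the calculation finds that C9-C1 has covered 48% of the way to its product bond order. The charges on the two closing ends are -0.23 e on C1 at the reactant end of the path and -0.06 e on C9. At the saddle point the calculation gives -0.21 e on C1 at the transition state and -0.02 e on C9.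

The question of height remains. For all energies, barriers are counted from the minimum at the reactant end of the path; unless something else is named they are given in electronic energy, in the gas phase, at ωB97M-V/def2-TZVP//B3LYP-D3(BJ)/def2-SVP. According to the calculation, the same saddle point gives a barrier in electronic energy above the minimum at the reactant end of the path in the gas phase of 48.7 kcal/mol at B3LYP-D3(BJ)/def2-SVP, 52.7 kcal/mol at M06-2X/def2-TZVP and 50.9 kcal/mol at ωB97M-V/def2-TZVP. For the step as a whole the calculation gives a reaction energy of 7.4 kcal/mol in electronic energy between the minima at the two ends of the path at ωB97M-V/def2-TZVP//B3LYP-D3(BJ)/def2-SVP in the gas phase.

The guesses can now be taken one by one. On the height of the saddle point, the blind forecast of 36.0 kcal/mol for the barrier in electronic energy above the minimum at the reactant end of the path at ωB97M-V/def2-TZVP//B3LYP-D3(BJ)/def2-SVP in the gas phase came out 14.9 kcal/mol too low. On the distance between the closing ends, the blind forecast of 2.15 Å for C9-C1 at the transition state came out 0.17 Å too short. On the place of the saddle point along the path, the blind forecast that the transition state would be late does not hold: the saddle point is central.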